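Two new bonds have to be made in `C[C:2](C)=[S+:6][O-:1].CO/[CH:9]=[CH:7]/C=O>>CO[C@H:9]1[O:1][S:6][C:2](C)(C)[C@@H:7]1C=O`: C2-C7 and O1-C9. C2-S6 drops to a single bond, and C7-C9 drops to a single bond as well. Reading the drawing, C2 carries the two methyl groups, S6 bears the positive formal charge and O1 the negative one. On the other partner, C9 holds the methoxy group and C7 holds the aldehyde group. The product is a five-membered ring of O1, S6, C2, C7 and C9, with both of those groups still in place.

The step drawn here, read from left to right, is a 1,3-dipolar cycloaddition of a sulfine (a thiocarbonyl oxide) to an alkene.

At the saddle point the reacting atoms form a ring of five atoms, and its shape is endo, with the aldehyde group s-trans to the reacting C7-C9 double bond. That saddle point and the minima on both sides were optimised at B3LYP-D3(BJ)/def2-SVP. Every other level here is a single point on those geometries. As someone planning a synthesis, I have two plain questions. How high is the barrier at each level? And how far does each number stand from the one at the level that found the structures?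

To put energies on this, what follows is electronic energy at B3LYP-D3(BJ)/def2-SVP in the gas phase wherever nothing else is named, with each barrier counted from the separated molecules. For the optimised structures themselves, the calculation gives a 7.2 kcal/mol barrier in electronic energy above the separated molecules at B3LYP-D3(BJ)/def2-SVP in the gas phase. The first single point returns an 18.5 kcal/mol barrier in electronic energy above the separated molecules at B3LYP/6-31G(d)//B3LYP-D3(BJ)/def2-SVP in the gas phase. A second one shows an 8.2 kcal/mol barrier in electronic energy above the separated molecules at B3LYP-D3(BJ)/6-31G(d)//B3LYP-D3(BJ)/def2-SVP in the gas phase. The third has a 17.4 kcal/mol barrier in electronic energy above the separated molecules at B3LYP-D3(BJ)/def2-TZVP//B3LYP-D3(BJ)/def2-SVP in the gas phase. The fourth comes out with an 18.0 kcal/mol barrier in electronic energy above the separated molecules at M06-2X/def2-TZVP//B3LYP-D3(BJ)/def2-SVP in the gas phase.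

Now the other end of the step, the closed ring against the two starting molecules. The level of the optimisation has a reaction energy in electronic energy between the separate, relaxed molecules of the two sides at B3LYP-D3(BJ)/def2-SVP in the gas phase that comes to -33.5 kcal/mol. The first single point gives a reaction energy in electronic energy between the separate, relaxed molecules of the two sides at B3LYP/6-31G(d)//B3LYP-D3(BJ)/def2-SVP in the gas phase that comes to -23.5 kcal/mol. The second shows a reaction energy in electronic energy between the separate, relaxed molecules of the two sides at B3LYP-D3(BJ)/6-31G(d)//B3LYP-D3(BJ)/def2-SVP in the gas phase that comes to -32.4 kcal/mol. The third returns a reaction energy in electronic energy between the separate, relaxed molecules of the two sides at B3LYP-D3(BJ)/def2-TZVP//B3LYP-D3(BJ)/def2-SVP in the gas phase that comes to -15.4 kcal/mol. The fourth has a reaction energy in electronic energy between the separate, relaxed molecules of the two sides at M06-2X/def2-TZVP//B3LYP-D3(BJ)/def2-SVP in the gas phase that comes to -27.3 kcal/mol.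

Back to the barrier, with each single point set against the level that found the structures, in the order used above.

In electronic energy in the gas phase, the change from B3LYP-D3(BJ)/def2-SVP to B3LYP/6-31G(d)//B3LYP-D3(BJ)/def2-SVP raises the barrier, counted from the separated molecules, by 11.4 kcal/mol. Next, in electronic energy in the gas phase, the change from B3LYP-D3(BJ)/def2-SVP to B3LYP-D3(BJ)/6-31G(d)//B3LYP-D3(BJ)/def2-SVP moves the barrier, counted from the separated molecules, by 1.0 kcal/mol, which counts as about the same. For the third single point, in electronic energy in the gas phase, the change from B3LYP-D3(BJ)/def2-SVP to B3LYP-D3(BJ)/def2-TZVP//B3LYP-D3(BJ)/def2-SVP raises the barrier, counted from the separated molecules, by 10.2 kcal/mol. For the fourth, in electronic energy in the gas phase, the change from B3LYP-D3(BJ)/def2-SVP to M06-2X/def2-TZVP//B3LYP-D3(BJ)/def2-SVP raises the barrier, counted from the separated molecules, by 10.9 kcal/mol.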